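`C[N:7]1[CH2:3][C@:2](C)(c2ccccc2Cl)[C:8]1=O`

The reactant is a four-membered ring of N7, C3, C2 and C8. N7 carries a methyl group and is joined to the methylene carbon C3 and to the carbonyl carbon C8. C2, the ring carbon between C3 and C8, bears a methyl group and a phenyl ring with a chlorine next to the point of attachment. The step is drawn as `C[N:7]1[CH2:3][C@:2](C)(c2ccccc2Cl)[C:8]1=O>>C[N:7]=[C:8]=O.C[C:2](c1ccccc1Cl)=[CH2:3]`. The step drawn here, read from left to right, is a [2+2] cycloreversion of a beta-lactam to an alkene and an isocyanate. Two bonds of the ring break, C2-C8 and C3-N7. C2-C3 rises to a double bond in the alkene, and N7-C8 rises to a double bond in the isocyanate.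

The saddle point and the minima on both sides were optimised at B3LYP-D3(BJ)/def2-SVP, and every other level discussed here is a single point on those structures. How high is the saddle point above the reactant? What energy separates the two sides of the equation? And how far do these numbers differ from level to level? The setting, unless another is named: electronic energy, B3LYP-D3(BJ)/def2-SVP, the gas phase, with a barrier measured from the reactant at its lowest located minimum. For the saddle point, the calculation yields a barrier of 59.7 kcal/mol at B3LYP-D3(BJ)/def2-SVP in the gas phase, in electronic energy, above the reactant at its lowest located minimum. Between the two sides stands a reaction energy of 19.9 kcal/mol at B3LYP-D3(BJ)/def2-SVP in the gas phase, in electronic energy, between the separate, relaxed molecules of the two sides.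

The next level keeps the basis set and carries no dispersion term. On the same structures it yields a barrier of 59.8 kcal/mol at B3LYP/def2-SVP//B3LYP-D3(BJ)/def2-SVP in the gas phase, in electronic energy, above the reactant at its lowest located minimum. For the two sides, it gives a reaction energy of 12.8 kcal/mol at B3LYP/def2-SVP//B3LYP-D3(BJ)/def2-SVP in the gas phase, in electronic energy, between the separate, relaxed molecules of the two sides. In electronic energy in the gas phase, the change from B3LYP-D3(BJ)/def2-SVP to B3LYP/def2-SVP//B3LYP-D3(BJ)/def2-SVP moves the barrier, counted from the reactant at its lowest located minimum, by 0.1 kcal/mol: the two values count as about the same.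

Three levels remain, and they share one basis set, which differs from that of the optimisation. The first of them yields a barrier of 61.2 kcal/mol at PBE0-D3(BJ)/def2-TZVP//B3LYP-D3(BJ)/def2-SVP in the gas phase, in electronic energy, above the reactant at its lowest located minimum. Its figure for the two sides is a reaction energy of 21.7 kcal/mol at PBE0-D3(BJ)/def2-TZVP//B3LYP-D3(BJ)/def2-SVP in the gas phase, in electronic energy, between the separate, relaxed molecules of the two sides. In electronic energy in the gas phase, the change from B3LYP-D3(BJ)/def2-SVP to PBE0-D3(BJ)/def2-TZVP//B3LYP-D3(BJ)/def2-SVP raises the barrier, counted from the reactant at its lowest located minimum, by 1.5 kcal/mol. The second yields a barrier of 61.4 kcal/mol at ωB97M-V/def2-TZVP//B3LYP-D3(BJ)/def2-SVP in the gas phase, in electronic energy, above the reactant at its lowest located minimum. Across the step it gives a reaction energy of 19.1 kcal/mol at ωB97M-V/def2-TZVP//B3LYP-D3(BJ)/def2-SVP in the gas phase, in electronic energy, between the separate, relaxed molecules of the two sides. In electronic energy in the gas phase, the change from B3LYP-D3(BJ)/def2-SVP to ωB97M-V/def2-TZVP//B3LYP-D3(BJ)/def2-SVP raises the barrier, counted from the reactant at its lowest located minimum, by 1.7 kcal/mol. The third yields a barrier of 63.4 kcal/mol at ωB97X-D/def2-TZVP//B3LYP-D3(BJ)/def2-SVP in the gas phase, in electronic energy, above the reactant at its lowest located minimum. Its figure for the two sides is a reaction energy of 18.3 kcal/mol at ωB97X-D/def2-TZVP//B3LYP-D3(BJ)/def2-SVP in the gas phase, in electronic energy, between the separate, relaxed molecules of the two sides. In electronic energy in the gas phase, the change from B3LYP-D3(BJ)/def2-SVP to ωB97X-D/def2-TZVP//B3LYP-D3(BJ)/def2-SVP raises the barrier, counted from the reactant at its lowest located minimum, by 3.7 kcal/mol.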